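Can you walk me through this step, `O=[S:9]1(=O)[CH2:6][C:3](C(F)F)=[CH:7][C@@H:2]1c1ccccc1>>O=[S:9]=O.FC(F)[C:3](=[CH2:6])/[CH:7]=[CH:2]/c1ccccc1`, and tell me what its barrier does between two kinds of calculation?

Start with the bonds. C6-S9 and C2-S9 have to break, and these are the two bonds that go outright. C6-C3 rises to a double bond, C7-C2 rises to a double bond, and C3-C7 drops to a single bond. Nothing new is joined here: each carbon pair named was already bonded in the reactant.

As drawn, from left to right, this step is a cheletropic loss of sulfur dioxide from a 3-sulfolene to a diene.

Now take the reactant piece by piece. It is a five-membered ring of S9, C6, C3, C7 and C2. S9 carries two oxygen atoms, each drawn with a double bond, and it keeps both of them. C6 is a ring methylene between S9 and C3. C3 carries a difluoromethyl group outside the ring and is drawn double-bonded to C7, which bears one hydrogen. C2 stands between C7 and S9; it bears one hydrogen and a phenyl group, and it is the one stereocentre of the ring. The difluoromethyl and phenyl groups have no bond among the changes, and each stays on its carbon.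

Two molecules come out of this step. S9 leaves with its two oxygen atoms as sulfur dioxide. The other molecule is an open chain: C6 is now a terminal methylene, C3 links the two double bonds and keeps the difluoromethyl group, and C2 bears the phenyl group on a C7-C2 double bond drawn trans, with the stereocentre gone.

On geometries from B3LYP-D3(BJ)/def2-SVP throughout: electronic energies in the gas phase, with barriers from the reactant at its lowest located minimum. Between B3LYP-D3(BJ)/def2-SVP and B3LYP-D3(BJ)/def2-TZVP this step's barrier moves by +3.8 kcal/mol: from 15.3 kcal/mol to 19.1 kcal/mol. Over 477 steps of the class, computed alike, that change has a median of +5.2 kcal/mol; its middle eight tenths run from +3.7 kcal/mol to +6.3 kcal/mol: this step lies inside that span. The barrier at B3LYP-D3(BJ)/def2-SVP with the class's median added came within 1.5 kcal/mol of the barrier at B3LYP-D3(BJ)/def2-TZVP in eight of ten or more of these steps: allow for as much on a next step of the class. Held against this step: the sum, 20.5 kcal/mol, lies 1.4 kcal/mol from the barrier at B3LYP-D3(BJ)/def2-TZVP, 19.1 kcal/mol: inside the allowance. On the same geometries the more reliable ωB97M-V/def2-TZVP gives this step a barrier of 29.2 kcal/mol.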